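The bonds to be made and broken are read off the labels of `C1CC([C:4]([CH:6]=[C:10]=[O:9])=[O:1])C1.C[C:3]#[CH:7]>>C[c:3]1[c:10](=[O:9])[cH:6][c:4](C2CCC2)[o:1][cH:7]1`. The step drawn here, read from left to right, is a [4+2] cycloaddition of an alpha-oxoketene with an alkyne to a 4H-pyran-4-one.

On the left stands the alpha-oxoketene `C1CC([C:4]([CH:6]=[C:10]=[O:9])=[O:1])C1`. In it C10 is the central carbon of the ketene and is double-bonded to C6, while the ketone carbon C4 holds O1 by a double bond and carries a cyclobutane ring. C6 carries one hydrogen. Its partner is propyne, `C[C:3]#[CH:7]`, with the triple bond C7-C3: C7 is the terminal carbon with its hydrogen, and C3 carries the methyl group. On the right stands one product, `C[c:3]1[c:10](=[O:9])[cH:6][c:4](C2CCC2)[o:1][cH:7]1`, a six-membered ring that holds one oxygen atom.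

Two bonds are new on the product side. O1-C7 joins the ketone oxygen to the hydrogen-bearing end of the alkyne, and C10-C3 joins the central ketene carbon to the methyl-bearing end. No bond is drawn as broken outright; the changes elsewhere are changes of bond type. O1-C4 drops to a single bond, and C6-C10 drops to a single bond. C4-C6 rises to a double bond. C7-C3, triple on the left, is a double bond on the right. O1 is now the ring oxygen, and C10, with O9, is the ketone carbon of the ring.

A single level serves throughout, B3LYP-D3(BJ)/def2-SVP in the gas phase, for geometries and harmonic frequencies too; the two reaction energies told here are taken between the separate, relaxed molecules of the two sides, as the product side's energy less the reactant side's; in this class two molecules become one. This step's reaction energy is -63.0 kcal/mol in electronic energy and -57.0 kcal/mol with zero-point energy: a correction of +6.0 kcal/mol. Every vibration keeps some energy even at absolute zero, its zero-point energy; one molecule made from two has more vibrations than the two had together. Whatever the class, over 22,029 computed steps in which two molecules become one, the largest with 28 non-hydrogen atoms, the corrections have their median at +4.5 kcal/mol; +3.4 kcal/mol to +5.6 kcal/mol holds four in five; for a step whose class is not counted, that gives: electronic reaction energy plus 4.5 kcal/mol, margin 1.1 kcal/mol. That margin comes from the classes counted, most of them cycloadditions, and holds less often outside them. Within the class, over 277 counted steps, the correction has its median at +5.6 kcal/mol; +5.1 kcal/mol to +6.2 kcal/mol holds four of five; this step lies inside that range. The class's rule gives a further step's reaction energy with zero-point energy as its electronic reaction energy plus 5.6 kcal/mol, give or take 0.6 kcal/mol (how far that range reaches from its median); a margin here is on the correction alone, not on the reaction energy's own accuracy. This step by the coarser rule: -58.5 kcal/mol, against -57.0 kcal/mol from the calculation, a gap of 1.5 kcal/mol, outside that rule's margin of 1.1 kcal/mol. By the class's median, -63.0 kcal/mol plus 5.6 kcal/mol, the estimate for this step is -57.4 kcal/mol: a gap of 0.4 kcal/mol to the computed -57.0 kcal/mol, inside the class's margin of 0.6 kcal/mol; of the two the class's rule lands nearer.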